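What do the drawn structures alone tell us? In the reactant `C/[CH:9]=[C:7](/[C:1](O)=C/O)[NH2:3]`, C7 carries the amino nitrogen N3, is doubly bonded to C9, and is singly bonded to C1. C9 bears a methyl group and one hydrogen. C1 bears a hydroxyl group and is itself doubly bonded to a further carbon that holds a second hydroxyl group. In the product `C[CH:9](/[C:1](O)=C/O)[C-:7]=[NH2+:3]`, C1 has moved over with all its groups. C1-C9 forms. C1-C7 breaks. C7 is left with only two neighbours, N3 and C9, and is drawn with a negative formal charge beside a positive one on N3, with C7-N3 rising from a single to a double bond. C9 now has four single bonds. The three carbons C1, C7 and C9 make up the three-membered ring of the transition state.

What would one expect from this, with no number at hand? The forecaster reasoned that turning a conjugated alkene into a carbon with only two neighbours should cost a great deal of energy. It reasoned that such a costly product should pull the transition state toward itself, so the transition state was expected to be late. The forecaster pictured the migrating carbon bridging its old and new partners, and it expected the old bond to be stretched open while the new one was still forming. The forecaster thought that no intermediate would appear, so that the path would run in one stage. The barrier was expected to equal the cost of the product plus a small return barrier.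

Before any value can be weighed, its conventions have to be known. For the energies, energies are given in electronic energy at B3LYP-D3(BJ)/def2-SVP in the gas phase, unless something else is named, and a barrier is counted from the minimum at the reactant end of the path. For the bonds, by bond order is meant the Wiberg bond order in the IAO basis, by charge the IAO charge.

Where do the two bonds of C1 stand at the middle of the path? The calculation gives a point there: 50% into the stretch of the path in which the bonds change, the electronic energy at B3LYP-D3(BJ)/def2-SVP in the gas phase stands at 62.5 kcal/mol above the minimum at the reactant end of the path; C1-C9 is 1.74 Å long (bond order 0.57), C1-C7 is 1.56 Å long (0.79). Where does the saddle point itself lie? According to the calculation, the transition state lies at 49% of the stretch of the path in which the bonds change. On the position: the blind forecast that the transition state would be late does not hold: judged by how far the bond changes have come, the transition state is central.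

Which of the two bonds has come further at the top? In the calculation, at the transition state, C1-C7 is less advanced than C1-C9. A sceptic wants this checked over the whole path as well as at one geometry. The calculation finds that C1-C9 reaches half of its change at 46% of the stretch of the path in which the bonds change, and that C1-C7 reaches half of its change at 66% of that stretch. On the sequence: the blind forecast that C1-C7 would change before C1-C9 along the path does not hold: along the path C1-C7 lags behind C1-C9.

What is left to look at beyond the top? The old link of C1 to C7, and the energy at which the path arrives near its product end. The calculation finds that 99% into the stretch of the path in which the bonds change, the electronic energy at B3LYP-D3(BJ)/def2-SVP in the gas phase stands at 43.3 kcal/mol above the minimum at the reactant end of the path; C1-C9 is 1.52 Å long (bond order 0.95), C1-C7 is 2.19 Å long (0.09).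

Is there any stop on the way? On the shape of the path: the blind forecast that the path would run in one stage holds: the path runs in one stage.

How high is the top, then? The calculation gives a barrier of 62.5 kcal/mol in electronic energy above the minimum at the reactant end of the path at B3LYP-D3(BJ)/def2-SVP in the gas phase. Does that value hang on the method chosen for the geometry? A second energy evaluation on the same geometries gives a barrier of 62.6 kcal/mol in electronic energy above the minimum at the reactant end of the path at ωB97M-V/def2-TZVP//B3LYP-D3(BJ)/def2-SVP in the gas phase. On the height: the blind forecast of 60.0 kcal/mol for the barrier in electronic energy above the minimum at the reactant end of the path at B3LYP-D3(BJ)/def2-SVP in the gas phase came out 2.5 kcal/mol too low.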